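What barrier does the step below have in two kinds of calculation on one set of geometries, where does it stand among the steps of its class, and what allowance does that give for a next step of the class? As drawn, the reaction is `C=CC[N+:2](=[CH2:5])[O-:7].N#CC[CH:1]=[CH2:9]>>C=CC[N:2]1[CH2:5][CH2:9][C@H:1](CC#N)[O:7]1`. As drawn, from left to right, this step is a 1,3-dipolar cycloaddition of a nitrone to an alkene.

The nitrone `C=CC[N+:2](=[CH2:5])[O-:7]` holds three reacting atoms in a row: the methylene carbon C5, the nitrogen N2 and the oxygen O7. C5 bears two hydrogens and is double-bonded to N2. N2 bears the formal positive charge and an allyl group, whose own carbon-carbon double bond takes no part in the change of bonds. O7 bears the formal negative charge and is bonded to N2 alone. The alkene `[CH2:9]=[CH:1]CC#N` supplies two reacting atoms, joined by the double bond C9-C1. C9 is a methylene end with two hydrogens. C1 bears one hydrogen and a cyanomethyl group, a methylene link to the cyano group.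

Two bonds form: C5-C9 joins the methylene carbon of the nitrone to the methylene end of the alkene, and O7-C1 joins the oxygen to the carbon that bears the cyanomethyl group. C5-N2 drops to a single bond, and C9-C1 drops to a single bond. The transition state of this step is endo, and at that saddle point the reacting atoms form a ring of five atoms.

The product `C=CC[N:2]1[CH2:5][CH2:9][C@H:1](CC#N)[O:7]1` holds a new saturated five-membered ring. In it N2 is neutral and bears the allyl group, O7 is neutral and bonded to C1, and C1 is a stereocentre that bears the cyanomethyl group.

On geometries from B3LYP-D3(BJ)/def2-SVP throughout: electronic energies in the gas phase, with barriers from the separated molecules. From B3LYP-D3(BJ)/def2-SVP to B3LYP-D3(BJ)/def2-TZVP this step's barrier goes from 3.8 kcal/mol to 9.0 kcal/mol: by +5.2 kcal/mol. For that change the class's median is +5.5 kcal/mol over 299 steps computed alike; eight of ten lie between +4.3 kcal/mol and +6.6 kcal/mol; this step lies inside that span. In eight of ten or more of these steps the class's median, added to the barrier at B3LYP-D3(BJ)/def2-SVP, gave the barrier at B3LYP-D3(BJ)/def2-TZVP to within 1.2 kcal/mol: on a next step of the class computed alike allow for that much. Tried on this step: 9.3 kcal/mol expected, 9.0 kcal/mol found at B3LYP-D3(BJ)/def2-TZVP: off by 0.3 kcal/mol, inside the allowance.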